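Start with the two molecules as drawn. The diene is `N#C[c:2]1[cH:9][cH:3]o[cH:4]1`, a five-membered ring with one oxygen, whose carbons C3 and C4 flank that oxygen. C2 carries the cyano group and is joined to C4, while C9 carries only hydrogen and is joined to C3. The alkene partner is `C/[CH:6]=[CH:1]/[N+](=O)[O-]`, with the nitro group on C1 and a methyl group on C6. In the product `C[C@H:6]1[C@H:1]([N+](=O)[O-])[C@H:4]2O[C@@H:3]1[CH:9]=[C:2]2C#N` C3-C6 forms and C4-C1 forms. C9-C2 rises to a double bond, and C6-C1 drops to a single bond. The oxygen ends up as a bridge across the new six-membered carbon ring. At the saddle point the reacting atoms form a ring of six atoms, and the path treated is the endo one.

From the structures alone, the forecaster reasoned that this diene would be sluggish, since the special stability of its ring should have to be given up. The forecaster thought that the cyano group would pull electron density out of the diene and that the nitro group would make the alkene an acceptor, so that the pairing should be poorly matched. It reasoned that the methyl group on C6 would get in the way where a bond is made and would help little otherwise. The barrier was therefore expected toward the upper end for such ring dienes. For the reaction energy the forecaster argued that the sacrifice of the ring's stability and the tension of the bridged product should offset a good part of what the new single bonds return.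

Before any energy, the convention: the level is ωB97M-V/def2-TZVP//B3LYP-D3(BJ)/def2-SVP in the gas phase and the energies are given in electronic energy, unless something else is named; a barrier is counted from the separated molecules. On those terms the saddle point has a barrier of 21.3 kcal/mol in electronic energy above the separated molecules at ωB97M-V/def2-TZVP//B3LYP-D3(BJ)/def2-SVP in the gas phase. The blind forecast of 25.0 kcal/mol for the barrier in electronic energy above the separated molecules at ωB97M-V/def2-TZVP//B3LYP-D3(BJ)/def2-SVP in the gas phase came out 3.7 kcal/mol too high. The product side comes with a reaction energy in electronic energy between the separate, relaxed molecules of the two sides at ωB97M-V/def2-TZVP//B3LYP-D3(BJ)/def2-SVP in the gas phase that comes to -12.3 kcal/mol. As to that second quantity, the blind forecast of -14.0 kcal/mol for the reaction energy in electronic energy between the separate, relaxed molecules of the two sides at ωB97M-V/def2-TZVP//B3LYP-D3(BJ)/def2-SVP in the gas phase came out 1.7 kcal/mol too low, which counts as a hit.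

That barrier can be quoted in other kinds of energy. Zero-point energy is the vibrational energy that a molecule keeps even in its lowest state. With it included, going from electronic energy to electronic energy with zero-point energy at B3LYP-D3(BJ)/def2-SVP in the gas phase raises the barrier, counted from the separated molecules, by 1.4 kcal/mol. One step on, going from electronic energy to enthalpy at B3LYP-D3(BJ)/def2-SVP in the gas phase moves the barrier, counted from the separated molecules, by 0.7 kcal/mol, which counts as about the same. The free energy is another matter: going from electronic energy to free energy (harmonic, 1 atm) at B3LYP-D3(BJ)/def2-SVP in the gas phase raises the barrier, counted from the separated molecules, by 15.0 kcal/mol. With the low modes treated after Grimme, the calculation gives a barrier of 36.8 kcal/mol in free energy (low modes after Grimme, 1 atm) above the separated molecules at ωB97M-V/def2-TZVP//B3LYP-D3(BJ)/def2-SVP in the gas phase. Changing the standard state as well leaves a barrier of 34.9 kcal/mol in free energy (low modes after Grimme, 1 M) above the separated molecules at ωB97M-V/def2-TZVP//B3LYP-D3(BJ)/def2-SVP in the gas phase.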